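For the reaction `C/[CH:1]=[CH:6]/N.[H]/N=[CH:8]/[NH2:7]>>[H]/N=[CH:8]/[CH:1](C)[CH:6](N)[NH2:7]`, which bonds change, how high is the barrier of the step, and what margin belongs to a further step of its kind?

The ring of atoms in which the bonds change holds four atoms at the saddle point: C1, C8, N7 and C6. Sorted by what happens to the bonds, this step stands with steps that start from two molecules, from a public data set, recomputed at one level, in which likewise a carbon-carbon bond forms, a carbon-nitrogen bond forms, a carbon-nitrogen bond breaks and a carbon-carbon double bond becomes a single bond. The sorting looks at the changing bonds and at which of them share an atom, at nothing beyond in the molecules; the members hold up to 10 non-hydrogen atoms.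

The molecule `C/[CH:1]=[CH:6]/N` is an enamine: C1 and C6 share the double bond, C1 bears a methyl group and a hydrogen, and C6 bears an amino group and a hydrogen. The other molecule, `[H]/N=[CH:8]/[NH2:7]`, is formamidine: its carbon C8 bears a hydrogen, an imino group through a double bond, and the amino nitrogen N7 through a single bond. Two bonds form in this step: C1-C8 joins the methyl-bearing carbon of the enamine to the carbon of formamidine, and C6-N7 joins the amino-bearing carbon of the enamine to the amino nitrogen of formamidine. N7-C8 breaks, and C6-C1 drops to a single bond. The product `[H]/N=[CH:8]/[CH:1](C)[CH:6](N)[NH2:7]` has C8, C1 and C6 in one carbon chain: C6 now bears two amino groups and a hydrogen, C1 the methyl group and a hydrogen, and C8 the imino group and a hydrogen.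

In this class two molecules meet at the saddle point; level, geometries and harmonic frequencies: B3LYP-D3(BJ)/def2-SVP; ideal gases, 298.15 K, 1 atm each; barriers count from the separated molecules. The Gibbs free energy of activation is the electronic barrier plus the changes in zero-point energy and thermal enthalpy, plus the entropy term, which is minus the temperature times the change in entropy. The electronic barrier of this step, 49.6 kcal/mol, becomes 63.5 kcal/mol in free energy: the correction amounts to +13.9 kcal/mol. At the saddle point the two partners travel and tumble as one body; the free motion that is lost shows in the entropy term, +13.7 kcal/mol by itself. In the 210 steps counted for this class the median correction is +14.1 kcal/mol, four in five from +12.6 kcal/mol to +15.5 kcal/mol; this step's correction lies inside that range. A margin of 1.5 kcal/mol around the electronic barrier plus 14.1 kcal/mol took in at least four in five of these steps: keep it for a further step. Tried on this step: 49.6 kcal/mol and 14.1 kcal/mol add up to 63.7 kcal/mol; the calculation gives 63.5 kcal/mol: 0.2 kcal/mol off, inside the margin.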